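How high is the barrier for this step, and which of the several numbers should I call the barrier?

Look first at what sits on the reacting atoms: `CC(=O)c1ccc([CH2:6][CH2:1][O:3][CH:4]=[O:9])cc1>>CC(=O)c1ccc([CH:6]=[CH2:1])cc1.[O:3]=[CH:4][OH:9]`. C6 is bonded to the aromatic ring, which carries an acetyl group para to it. C6 also holds H6 and is bonded to the methylene carbon C1. C1 is bonded to O3, and O3 to the formyl carbon C4, which has O9 as its double-bonded oxygen. The H6-O9 bond forms, the H6-C6 bond breaks and the C1-O3 bond breaks. C6-C1 rises to a double bond, O3-C4 rises to a double bond, and C4-O9 drops to a single bond. At the transition state the reacting atoms form a ring of six atoms.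

The step drawn here, read from left to right, is an ester pyrolysis (syn elimination of an acid from a carboxylic or carbonic ester).

The forecaster reasoned that the new double bond would be conjugated with the aromatic ring. That conjugation should ease the step compared with a simple alkyl ester. It thought that the two effects of the para acetyl group would largely cancel. It expected the formate's carbonyl oxygen to be a weaker base than an acetate's and to push the barrier up a little. The barrier should then sit under that of a plain ethyl ester. For the overall energy, the forecaster reasoned that the conjugation and the formation of formic acid would both help. It expected the products to end up above the reactant all the same.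

Now we need a convention for the word barrier: what follows is electronic energy at ωB97M-V/def2-TZVP on geometries from B3LYP-D3(BJ)/def2-SVP in the gas phase wherever nothing else is named, with each barrier counted from the reactant at its lowest located minimum. On that count the step carries a 49.7 kcal/mol barrier in electronic energy above the reactant at its lowest located minimum at ωB97M-V/def2-TZVP//B3LYP-D3(BJ)/def2-SVP in the gas phase.

The blind forecast of 45.0 kcal/mol for the barrier in electronic energy above the reactant at its lowest located minimum at ωB97M-V/def2-TZVP//B3LYP-D3(BJ)/def2-SVP in the gas phase lies 4.7 kcal/mol under the calculated value.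

Next comes the starting point of the count. The minimum at the reactant end of the path is a starting point of its own, and from there the same saddle point stands at a 48.3 kcal/mol barrier in electronic energy above the minimum at the reactant end of the path at ωB97M-V/def2-TZVP//B3LYP-D3(BJ)/def2-SVP in the gas phase.

Then there is the level of theory, with the geometries kept as they are. On the geometries optimised at B3LYP-D3(BJ)/def2-SVP, the saddle point's and those of the minima on both sides, the barrier in electronic energy above the reactant at its lowest located minimum in the gas phase comes to 45.0 kcal/mol at B3LYP-D3(BJ)/def2-SVP, 51.5 kcal/mol at M06-2X/6-311+G(d,p), 49.9 kcal/mol at ωB97X-D/def2-SVP, 49.8 kcal/mol at ωB97X-D/def2-TZVP and 49.7 kcal/mol at ωB97M-V/def2-TZVP.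

Each of these can also be read as a shift. Set against B3LYP-D3(BJ)/def2-SVP, M06-2X/6-311+G(d,p)//B3LYP-D3(BJ)/def2-SVP raises the barrier, counted from the reactant at its lowest located minimum, by 6.5 kcal/mol, both in electronic energy in the gas phase. Likewise, set against B3LYP-D3(BJ)/def2-SVP, ωB97X-D/def2-SVP//B3LYP-D3(BJ)/def2-SVP raises the barrier, counted from the reactant at its lowest located minimum, by 4.9 kcal/mol, both in electronic energy in the gas phase. In the same way, set against B3LYP-D3(BJ)/def2-SVP, ωB97X-D/def2-TZVP//B3LYP-D3(BJ)/def2-SVP raises the barrier, counted from the reactant at its lowest located minimum, by 4.8 kcal/mol, both in electronic energy in the gas phase.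

That leaves where the step leads.

The step ends on a reaction energy of 8.9 kcal/mol in electronic energy between the minima at the two ends of the path at ωB97M-V/def2-TZVP//B3LYP-D3(BJ)/def2-SVP in the gas phase. The path also shows a reaction energy of 8.1 kcal/mol in electronic energy between the minima at the two ends of the path at B3LYP-D3(BJ)/def2-SVP in the gas phase. The products reach a reaction energy of 16.2 kcal/mol in electronic energy between the separate, relaxed molecules of the two sides at ωB97M-V/def2-TZVP//B3LYP-D3(BJ)/def2-SVP in the gas phase.

The blind forecast of 6.0 kcal/mol for the reaction energy in electronic energy between the separate, relaxed molecules of the two sides at ωB97M-V/def2-TZVP//B3LYP-D3(BJ)/def2-SVP in the gas phase lies 10.2 kcal/mol under the calculated value.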